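Where on its path does the saddle point of the step `O=[C:9]=[CH:6]F.COC(OC)[CH:4]=[O:5]>>COC(OC)[C@H:4]1[C@@H:6](F)[C:9](=O)[O:5]1` lie, and how does that place go with the reaction energy, within its class and from class to class?

Two new bonds have to be made: C6-C4 and C9-O5. No atom pair comes apart in this step. C6-C9 drops to a single bond, and C4-O5 drops to a single bond.

The step drawn here, read from left to right, is a [2+2] cycloaddition of a ketene with a carbonyl compound to a beta-lactone.

The ketene is `O=[C:9]=[CH:6]F`. Its central carbon C9 holds a double bond to C6 and a double bond to an oxygen that carries no label. C6 is the end carbon of the ketene and bears one fluorine and one hydrogen. The partner, `COC(OC)[CH:4]=[O:5]`, is an aldehyde. Its carbonyl carbon C4 holds a double bond to O5 and bears one hydrogen and one other carbon. That other carbon stands next to the reacting centre and bears two methoxy groups and one hydrogen. It is the central carbon of a dimethyl acetal group. O5 is bonded to C4 alone.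

Read across the arrow, C6 of the ketene joins C4 of the aldehyde, and C9 of the ketene joins O5. The product is `COC(OC)[C@H:4]1[C@@H:6](F)[C:9](=O)[O:5]1`. It holds a four-membered ring. Going round that ring, one meets C4, C6, C9 and O5, and then C4 again. C9 keeps its unlabelled oxygen and is now the carbonyl carbon of the lactone, with O5 as the ring oxygen. C6 keeps its fluorine and its hydrogen, and it now stands between C4 and C9. C4 keeps its hydrogen and the acetal group, which hangs off the ring as a substituent. The new bond C6-C4 therefore links the carbon bearing the fluorine to the carbon bearing the acetal group. The new bond C9-O5 links the carbon bearing the unlabelled oxygen to the former aldehyde oxygen. The neighbouring ring carbons C4 and C6 are the two stereocentres of the product, and each is drawn with a defined configuration.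

Energies are electronic, at B3LYP-D3(BJ)/def2-SVP in the gas phase, counted from the complex of the two partners; how far a bond has come means the share made of its change in Wiberg bond order between the path's two ends. This step's barrier is 14.8 kcal/mol and its reaction energy -39.4 kcal/mol. The saddle point has C6-C4 at 2.37 Å (bond order 0.22) and C9-O5 at 1.87 Å (bond order 0.36). The 342 steps of its class, computed alike, have a median of 34% for how far the two forming bonds have come at the saddle point, and eight of ten lie between 29% and 41%; here it is 28% on the mean: this step lies at the lower edge of that span, within a point of its end. Cut in two at their median reaction energy, -30.7 kcal/mol, these steps part so: the more downhill half has its saddle points at a median of 32%, the other half at 36%: 4 points apart, the more downhill half the less far along, but step by step the tie is weak (a correlation of +0.33 between reaction energy and progress; under +0.50): in this class the two halves do not part clearly; this step is of the more downhill half. Its class beside two others computed alike, in the order of their median reaction energies; each gives that median and the median of how far the bonds have come at the saddle points: 405 steps of the kind a 1,3-dipolar cycloaddition of a sulfine (a thiocarbonyl oxide) to an alkyne: -57.5 kcal/mol, 30%; this step's own class, 342 steps: -30.7 kcal/mol, 34%; 32 steps of the kind a [2+2] cycloreversion of a cyclobutanone to a ketene and an alkene: +22.7 kcal/mol, 52%. In this step's class the bonds have come within 7 points of the class's median in eight of ten or more of the steps: so much to allow for on a next step of the class. At the more reliable ωB97M-V/def2-TZVP the median reaction energy for the 1,3-dipolar cycloaddition of a sulfine to an alkyne would be about -50 kcal/mol in place of -57.5 kcal/mol.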